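`C=C/[CH:6]=[N+:5](/C)[O-:3].C[C:1](C1CC1)=[CH2:2]`

Five reacting atoms form the ring at the saddle point of this step, C6, N5, O3, C1 and C2, in `C=C/[CH:6]=[N+:5](/C)[O-:3].C[C:1](C1CC1)=[CH2:2]>>C=C[C@@H:6]1[N:5](C)[O:3][C@:1](C)(C2CC2)[CH2:2]1`.

The step drawn here, read from left to right, is a 1,3-dipolar cycloaddition of a nitrone to an alkene.

What changes among these atoms, read from the drawing? On the left, C6 bears a vinyl group and one hydrogen, N5 bears a methyl group and the positive formal charge, and O3 bears the negative one. In the alkene, C1 bears a methyl group and a cyclopropyl group, and C2 is a methylene end. The new bonds are C6-C2 and O3-C1. C6-N5 drops to a single bond, and C2-C1 drops to a single bond as well. In the product, N5 and O3 carry no formal charge.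

Where does the geometry come from? The saddle point, which is the endo one, and the minima on both sides were optimised at B3LYP-D3(BJ)/def2-SVP. Every other level here is a single point on those geometries. Unless something else is named, barriers are counted from the separated molecules and given in electronic energy, in the gas phase, at B3LYP-D3(BJ)/def2-SVP.

What does going to another level do to the barrier? Two of the single points stay in the family of the geometry's own level, each with another basis set. For the first, going from B3LYP-D3(BJ)/def2-SVP to B3LYP/6-31G(d)//B3LYP-D3(BJ)/def2-SVP, in electronic energy in the gas phase, raises the barrier, counted from the separated molecules, by 10.1 kcal/mol (this shift includes the effect of dropping the dispersion correction). For the second, going from B3LYP-D3(BJ)/def2-SVP to B3LYP-D3(BJ)/def2-TZVP//B3LYP-D3(BJ)/def2-SVP, in electronic energy in the gas phase, raises the barrier, counted from the separated molecules, by 5.8 kcal/mol. Two further levels leave that family and keep the basis set of the second single point. With the first of them, going from B3LYP-D3(BJ)/def2-SVP to M06-2X/def2-TZVP//B3LYP-D3(BJ)/def2-SVP, in electronic energy in the gas phase, raises the barrier, counted from the separated molecules, by 5.8 kcal/mol. With the other, going from B3LYP-D3(BJ)/def2-SVP to ωB97M-V/def2-TZVP//B3LYP-D3(BJ)/def2-SVP, in electronic energy in the gas phase, raises the barrier, counted from the separated molecules, by 4.2 kcal/mol.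

How high is the barrier at each level? Level after level on the same structures (the saddle point and the minima on both sides, from B3LYP-D3(BJ)/def2-SVP), the barrier in electronic energy above the separated molecules in the gas phase reads 10.9 kcal/mol at B3LYP-D3(BJ)/def2-SVP, 21.0 kcal/mol at B3LYP/6-31G(d), 16.7 kcal/mol at B3LYP-D3(BJ)/def2-TZVP, 16.7 kcal/mol at M06-2X/def2-TZVP and 15.1 kcal/mol at ωB97M-V/def2-TZVP.

And what of the whole step, from the two molecules on the left to the ring on the right? The geometry's own level assigns it a reaction energy of -27.5 kcal/mol at B3LYP-D3(BJ)/def2-SVP in the gas phase, in electronic energy, between the separate, relaxed molecules of the two sides. Next in the same order stands a reaction energy of -20.8 kcal/mol at B3LYP/6-31G(d)//B3LYP-D3(BJ)/def2-SVP in the gas phase, in electronic energy, between the separate, relaxed molecules of the two sides. The second single point gives a reaction energy of -19.8 kcal/mol at B3LYP-D3(BJ)/def2-TZVP//B3LYP-D3(BJ)/def2-SVP in the gas phase, in electronic energy, between the separate, relaxed molecules of the two sides. The two remaining levels give a reaction energy of -30.9 kcal/mol at M06-2X/def2-TZVP//B3LYP-D3(BJ)/def2-SVP in the gas phase, in electronic energy, between the separate, relaxed molecules of the two sides and a reaction energy of -33.9 kcal/mol at ωB97M-V/def2-TZVP//B3LYP-D3(BJ)/def2-SVP in the gas phase, in electronic energy, between the separate, relaxed molecules of the two sides.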